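What has to happen to the bonds in `C[B:8](C)[O:3][C:2](C#N)=[CH2:9].[CH2:4]=[O:7]>>C[B:8](C)[O:7][CH2:4][CH2:9][C:2](C#N)=[O:3]`, and what is each molecule on the two sides?

Two bonds have to be made, C9-C4 and B8-O7, and one has to be broken, O3-B8. The step drawn here, read from left to right, is an aldol addition of a boron enolate to an aldehyde over a ring of six in which boron passes from the enolate's oxygen to the aldehyde's.

Two molecules stand on the left. The enolate `[CH2:9]=[C:2](C#N)[O:3][B:8](C)C` carries its boron atom B8 on O3, and a double bond joins C2 to its methylene end, C9. The partner `[CH2:4]=[O:7]` is formaldehyde, whose carbon C4 is double-bonded to O7. One molecule stands on the right: `C[B:8](C)[O:7][CH2:4][CH2:9][C:2](=[O:3])C#N`, an open chain. The new bond C9-C4 links the methylene end of the enolate to the carbon of the aldehyde. The new bond B8-O7 places boron on the oxygen that came from the aldehyde, and O3-B8 is lost. At C2, the bond C2-O3 rises to a double bond, and C9-C2 drops to a single bond. O7-C4 drops to a single bond as well. The cyano group sits on C2, and two methyl groups sit on B8. C4 and C9 bear two hydrogens each. In the product, C2 is a carbonyl carbon bearing the cyano group.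

A single level serves throughout, B3LYP-D3(BJ)/def2-SVP in the gas phase, for geometries and harmonic frequencies too; each reaction energy is the difference between the separate, relaxed molecules of the two sides: what the product side has, less what the reactant side has; throughout this class two molecules become one. The electronic reaction energy of this step, -31.4 kcal/mol, becomes -27.0 kcal/mol with zero-point energy: the correction amounts to +4.4 kcal/mol. Joining two molecules into one turns part of their free motion into vibrations; each vibration holds zero-point energy even at absolute zero, and the product side carries more of that energy. Over 22,029 computed steps of every class in which two molecules become one (up to 28 non-hydrogen atoms), the corrections have their median at +4.5 kcal/mol; +3.4 kcal/mol to +5.6 kcal/mol holds four in five; a step of an unknown class can go by this: add 4.5 kcal/mol to its electronic reaction energy, give or take 1.1 kcal/mol. That margin comes from the classes counted, most of them cycloadditions, and holds less often outside them. Among 54 counted steps of this class the median correction is +4.2 kcal/mol; +3.5 kcal/mol to +4.8 kcal/mol holds four in five; this step lies inside that range. For a further step of the class: add 4.2 kcal/mol to its electronic reaction energy to obtain the one with zero-point energy; margin 0.7 kcal/mol (how far that range reaches from its median); such a margin covers the correction alone and says nothing of how accurate either reaction energy is. Here the rule by the count of molecules yields -26.9 kcal/mol and the calculation -27.0 kcal/mol: a gap of 0.1 kcal/mol, inside that rule's margin of 1.1 kcal/mol. Worked with the class's median, -31.4 kcal/mol plus 4.2 kcal/mol comes to -27.2 kcal/mol, 0.2 kcal/mol from the computed -27.0 kcal/mol, inside the class's margin of 0.7 kcal/mol; the nearer estimate is the coarser one.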